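Start with the anion as it stands at the reactant end of the path, `COC(OC)[CH2:8][C:2](=[O:9])[N-:6][Br:3]`, with every bond as drawn. N6 bears the negative charge and is bonded to Br3 and to C2. C2 is the carbonyl carbon, with O9 on it, and its other neighbour is the methylene carbon C8. C8 in turn is bonded to the carbon that holds the two methoxy groups, and no bond at that end of the molecule is drawn to change.

Written out with its labels, the whole step is `COC(OC)[CH2:8][C:2](=[O:9])[N-:6][Br:3]>>COC(OC)[CH2:8][N:6]=[C:2]=[O:9].[Br-:3]`.

The step drawn here, read from left to right, is a Hofmann rearrangement of an N-haloamide anion to an isocyanate and a halide ion.

Reading the two sides against each other, three bonds form or break: C8-N6 forms, C8-C2 breaks and N6-Br3 breaks. So the methylene carbon ends up on nitrogen, bromine leaves as `[Br-:3]`, and the neutral product is `COC([CH2:8][N:6]=[C:2]=[O:9])OC`, where C2-N6 rises to a double bond. On that right-hand side C2 has N6 and O9 as its only neighbours, and Br3 stands alone as the ion.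

For anyone planning around this step, three things stay open on the page: where the transition state lies on the way, how much energy it takes to reach it, and whether the bonds change together or one after the other.

For the energies, barriers are counted from the minimum at the reactant end of the path; unless something else is named they are given in electronic energy, in a conductor-like polarizable continuum model of water, at B3LYP-D3(BJ)/ma-def2-SVP (with p functions on hydrogen); the geometries were optimised in that medium too. By bond order is meant the Wiberg bond order in the IAO basis, by charge the IAO charge.

The atoms to keep an eye on are C8, N6 and Br3, and at 4% of the stretch of the path in which the bonds change the electronic energy at B3LYP-D3(BJ)/ma-def2-SVP (with p functions on hydrogen) in a conductor-like polarizable continuum model of water is 7.2 kcal/mol above the minimum at the reactant end of the path, with C8-N6 at 2.33 Å (bond order 0.04), C8-C2 at 1.57 Å (0.88), N6-Br3 at 2.19 Å (0.82).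

Where does the transition state lie? The transition state comes at 44% of the stretch of the path in which the bonds change. The three forming and breaking bonds have made 48% of their change in bond order at the transition state, on average: by that measure (under 40% early, over 60% late) it is central; where it lies on the way, in per cent of the stretch, is another measure.

What does it cost to reach it? The calculation gives a barrier of 18.8 kcal/mol in electronic energy above the minimum at the reactant end of the path at B3LYP-D3(BJ)/ma-def2-SVP (with p functions on hydrogen) in a conductor-like polarizable continuum model of water. Beside it stands a barrier of 21.1 kcal/mol in electronic energy above the minimum at the reactant end of the path at ωB97M-V/def2-TZVP//B3LYP-D3(BJ)/ma-def2-SVP (with p functions on hydrogen) in a conductor-like polarizable continuum model of water.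

Do C8-N6 and N6-Br3 change together or one after the other? Along the path C8-N6 lags behind N6-Br3. Bond by bond, N6-Br3 reaches half of its change at 35% of the stretch of the path in which the bonds change, and C8-N6 reaches half of its change at 57% of that stretch. Along the path the bonds change in one stage.

Back to the same atoms, now with C2 in view too: at 50% of the stretch of the path in which the bonds change the electronic energy at B3LYP-D3(BJ)/ma-def2-SVP (with p functions on hydrogen) in a conductor-like polarizable continuum model of water is 18.0 kcal/mol above the minimum at the reactant end of the path, with C8-N6 at 1.98 Å (bond order 0.41), C8-C2 at 1.79 Å (0.45), N6-Br3 at 2.69 Å (0.18).

At 50% of that stretch the path is not yet at its end: the energy there lies 60.0 kcal/mol above the minimum at the product end of the path. The step as computed has a -42.0 kcal/mol reaction energy in electronic energy between the minima at the two ends of the path at B3LYP-D3(BJ)/ma-def2-SVP (with p functions on hydrogen) in a conductor-like polarizable continuum model of water.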